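Groups first, on this drawing: `CC[C:3](C)=[N+:1]=[N-:2].FC[C:5]#[CH:6]>>CC[C@:3]1(C)[N:1]=[N:2][C:5](CF)=[CH:6]1`. C3 carries an ethyl group and a methyl group, and it holds no hydrogen. C3 is double-bonded to N1. N1 bears the formal positive charge. N1 is double-bonded to the terminal N2, and N2 bears the formal negative charge. On the other partner, C5 and C6 are the two alkyne carbons. C5 carries the fluoromethyl group, with the fluorine one carbon away from C5. C6 is the terminal carbon and carries one hydrogen.

As drawn, from left to right, this step is a 1,3-dipolar cycloaddition of a diazo compound to an alkyne.

Now the bonds. Two bonds form: C3-C6 and N2-C5. I read the pairing off the product. C3, with its ethyl and methyl groups, ends up joined to C6, the carbon with the hydrogen. N2 ends up joined to C5, the carbon with the fluoromethyl group. The product ring has five atoms, in the order C3, N1, N2, C5, C6. C3-N1 drops to a single bond. C6-C5 is drawn triple on the left and double on the right. The charges on N1 and N2 are gone in the product as drawn. C3 ends with four single bonds: to N1, to C6, to the ethyl group and to the methyl group.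

Three things stay open for me: where the transition state lies, how high the barrier is, and whether the two new bonds change together or one after the other. I take them as the path reaches them.

I fix my terms now. Unless something else is named, barriers are counted from the complex of the two partners and given in electronic energy, in the gas phase, at B3LYP-D3(BJ)/def2-SVP. By bond order is meant the Wiberg bond order in the IAO basis, by charge the IAO charge.

I walk the path from the reactant end. The atoms to watch are C3 with C6, and N2 with C5. The point at 26% of the stretch of the path in which the bonds change has an electronic energy at B3LYP-D3(BJ)/def2-SVP in the gas phase of 10.5 kcal/mol above the complex of the two partners, with 2.24 Å for C3-C6 (bond order 0.28), 2.44 Å for N2-C5 (0.19).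

Where does the transition state lie? 27% of the stretch of the path in which the bonds change lies before the transition state. How far have the two forming bonds come there? At the transition state the two forming bonds stand, on average, at 23% of their change in bond order; under 40% counts as early and over 60% as late, so it is early; the per cent of the stretch measures something else, the place on the way. How high is the barrier? The calculation gives a 10.6 kcal/mol barrier at B3LYP-D3(BJ)/def2-SVP in the gas phase, in electronic energy, above the complex of the two partners. Beside it stands a 12.1 kcal/mol barrier at ωB97M-V/def2-TZVP//B3LYP-D3(BJ)/def2-SVP in the gas phase, in electronic energy, above the complex of the two partners.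

Do C3-C6 and N2-C5 change together or one after the other? Along the path C3-C6 changes before N2-C5. C3-C6 has made half of its change by 41% of the stretch of the path in which the bonds change, and N2-C5 has made half of its change by 57% of that stretch. The path runs in one stage.

Now C3-C6 and N2-C5 again. The point at 97% of the stretch of the path in which the bonds change has an electronic energy at B3LYP-D3(BJ)/def2-SVP in the gas phase of 40.3 kcal/mol below the complex of the two partners, with 1.54 Å for C3-C6 (bond order 0.98), 1.58 Å for N2-C5 (0.96). From the point at 97% of that stretch the energy has 13.2 kcal/mol yet to fall to the minimum at the product end of the path. For the step as a whole I note a -53.5 kcal/mol reaction energy at B3LYP-D3(BJ)/def2-SVP in the gas phase, in electronic energy, between the minima at the two ends of the path.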